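`C/[N+:7]([CH2-:3])=[CH:6]/C#N.C[CH:5]=[CH2:1]`

Notes to self on this cycloaddition pair. Start with the drawing. The ylide `[CH2-:3]/[N+:7](C)=[CH:6]\C#N` has N7 in the middle, carrying a methyl group. On one side of N7 stands the bare methylene end C3, and on the other stands C6, which carries a hydrogen and the cyano group. The alkene partner has a terminal methylene, C1, double-bonded to C5. C5 carries the group that varies: methyl in `[CH2:1]=[CH:5]C`, pentafluoroethyl in `[CH2:1]=[CH:5]C(F)(F)C(F)(F)F`. Two bonds form, C6-C5 and C3-C1, and C5-C1 and N7-C6 each drop to a single bond. The product drawn for the methyl member, `C[C@H:5]1[CH2:1][CH2:3][N:7](C)[C@H:6]1C#N`, is a five-membered ring. The change therefore sits directly on an atom that gains a bond, and C1 is its neighbour. Each member goes through an exo transition state.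

What should a group on C5 do to the barrier? The forecaster reasoned that C3 would be the nucleophilic end of the ylide. It expected methyl to leave the alkene a poor partner for that end. The forecaster argued that the pentafluoroethyl group would pull density from the double bond, and that it would make C1 a stronger electrophile for C3 to attack. The forecaster judged that the exo geometry would keep any penalty for the group's size from offsetting this electronic gain. The forecaster concluded that the pentafluoroethyl alkene would have the lower barrier, and it guessed a size for the gap.

Energies are given in electronic energy at ωB97M-V/def2-TZVP//B3LYP-D3(BJ)/def2-SVP in the gas phase, unless something else is named, and a barrier is counted from the separated molecules. The blind forecast that the pentafluoroethyl member would have the lower barrier holds: the barrier in electronic energy above the separated molecules at ωB97M-V/def2-TZVP//B3LYP-D3(BJ)/def2-SVP in the gas phase for the pentafluoroethyl member, 1.6 kcal/mol, is lower than that for the methyl member, 3.4 kcal/mol. As for the size of the gap, the blind forecast of 3.0 kcal/mol for the gap by which the pentafluoroethyl member would lie below the other, both barriers taken in electronic energy above the separated molecules at ωB97M-V/def2-TZVP//B3LYP-D3(BJ)/def2-SVP in the gas phase, came out 1.2 kcal/mol too large, which counts as a hit. In the calculation, the barrier in electronic energy above the separated molecules at ωB97M-V/def2-TZVP//B3LYP-D3(BJ)/def2-SVP in the gas phase of the pentafluoroethyl member lies 1.8 kcal/mol below that of the methyl member.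

Next, the transition states. The group stands on C5, so the new bond to look at is C6-C5, and then C3-C1 at the terminal end of the alkene. The bond orders are of Wiberg's kind, in the IAO basis, at B3LYP-D3(BJ)/def2-SVP. Placed along the path, the transition state is early in both members. Bond by bond, the two members are about the same in the mean share of their change in bond order that the two forming bonds have made, the share of its change in bond order that C6-C5 has made, the share of its change in bond order that C3-C1 has made and the synchronicity, all at the transition state.

For where the step ends, the reaction energy in electronic energy between the separate, relaxed molecules of the two sides at ωB97M-V/def2-TZVP//B3LYP-D3(BJ)/def2-SVP in the gas phase for the pentafluoroethyl member, -63.8 kcal/mol, is lower than that for the methyl member, -62.6 kcal/mol. Last, the two barriers from the geometry calculation itself: the barrier in electronic energy above the separated molecules at B3LYP-D3(BJ)/def2-SVP in the gas phase for the methyl member, -0.1 kcal/mol, is higher than that for the pentafluoroethyl member, -2.6 kcal/mol.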